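`COC(=O)CN1C(=O)[CH:2]=[CH:10]C1=O.FC(F)(F)[C:7](=[O:1])[O:3][OH:6]`

The molecule on the left is a five-membered imide ring whose nitrogen carries a methylene group bearing a methyl ester. C2 and C10 are the two carbons of the ring's double bond, and each carries one hydrogen and one carbonyl neighbour. In the other molecule O6 carries H6 and is bonded to O3. O3 is bonded to C7, which holds the carbonyl oxygen O1 and a trifluoromethyl group. The reaction as drawn is `COC(=O)CN1C(=O)[CH:2]=[CH:10]C1=O.FC(F)(F)[C:7](=[O:1])[O:3][OH:6]>>COC(=O)CN1C(=O)[C@@H:2]2[C@H:10](C1=O)[O:6]2.FC(F)(F)[C:7]([OH:1])=[O:3]`.

The step drawn here, read from left to right, is an epoxidation of an alkene by a peracid (the Prilezhaev reaction).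

As drawn, C2-O6 and C10-O6 form, H6-O1 forms, and O6-H6 and O6-O3 break.

The forecaster reasoned that the two carbonyl groups drain electron density from the double bond, and that this would raise the barrier against an electrophilic peracid oxygen. It reasoned that the trifluoromethyl group should lower the barrier by making the transferring oxygen more electrophilic and the leaving carboxylate very stable. The forecaster concluded that the barrier would stand somewhat above that of a simple alkene with a peracid. The forecaster reasoned that exchanging the weak peroxide bond and the carbon-carbon pi bond for two strong carbon-oxygen sigma bonds should make the step strongly downhill. The forecaster expected the new three-membered ring to give some of that back.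

How high is the saddle point? For the numbers, what follows is electronic energy at ωB97M-V/def2-TZVP on geometries from B3LYP-D3(BJ)/def2-SVP in the gas phase, with each barrier counted from the separated molecules, wherever nothing else is named. The calculation gives the step a 29.7 kcal/mol barrier above the separated molecules, in electronic energy at ωB97M-V/def2-TZVP//B3LYP-D3(BJ)/def2-SVP in the gas phase. The blind forecast of 20.0 kcal/mol for the barrier in electronic energy above the separated molecules at ωB97M-V/def2-TZVP//B3LYP-D3(BJ)/def2-SVP in the gas phase came out 9.7 kcal/mol too low.

The bare electronic energy is the first of several kinds of energy that can be quoted for this one saddle point. With the zero-point term included, the step has a 29.4 kcal/mol barrier above the separated molecules, in electronic energy with zero-point energy at ωB97M-V/def2-TZVP//B3LYP-D3(BJ)/def2-SVP in the gas phase. The enthalpy of activation is the enthalpy difference between the saddle point and the starting molecules, which includes the zero-point and thermal vibrational terms. The next entry is a 29.1 kcal/mol barrier above the separated molecules, in enthalpy at ωB97M-V/def2-TZVP//B3LYP-D3(BJ)/def2-SVP in the gas phase. The turn to free energy brings a 43.4 kcal/mol barrier above the separated molecules, in free energy (harmonic, 1 atm) at ωB97M-V/def2-TZVP//B3LYP-D3(BJ)/def2-SVP in the gas phase. Treating the low modes after Grimme brings a 44.2 kcal/mol barrier above the separated molecules, in free energy (low modes after Grimme, 1 atm) at ωB97M-V/def2-TZVP//B3LYP-D3(BJ)/def2-SVP in the gas phase. A change of standard state gives a 41.6 kcal/mol barrier above the separated molecules, in free energy (harmonic, 1 M) at ωB97M-V/def2-TZVP//B3LYP-D3(BJ)/def2-SVP in the gas phase. The same change, with the Grimme treatment, gives a 42.3 kcal/mol barrier above the separated molecules, in free energy (low modes after Grimme, 1 M) at ωB97M-V/def2-TZVP//B3LYP-D3(BJ)/def2-SVP in the gas phase.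

The count also has a second possible start, since the two partners form a complex at the reactant end of the path. From that minimum the step has a 37.5 kcal/mol barrier above the complex of the two partners, in electronic energy at ωB97M-V/def2-TZVP//B3LYP-D3(BJ)/def2-SVP in the gas phase. The same start, on the free-energy side, gives a 38.2 kcal/mol barrier above the complex of the two partners, in free energy (harmonic, 1 M) at ωB97M-V/def2-TZVP//B3LYP-D3(BJ)/def2-SVP in the gas phase.

The step ends in the epoxide and trifluoroacetic acid. The step has a reaction energy of -47.0 kcal/mol between the separate, relaxed molecules of the two sides, in electronic energy at ωB97M-V/def2-TZVP//B3LYP-D3(BJ)/def2-SVP in the gas phase. The blind forecast of -52.0 kcal/mol for the reaction energy in electronic energy between the separate, relaxed molecules of the two sides at ωB97M-V/def2-TZVP//B3LYP-D3(BJ)/def2-SVP in the gas phase came out 5.0 kcal/mol too low. The path has a reaction energy of -47.4 kcal/mol between the minima at the two ends of the path, in electronic energy at ωB97M-V/def2-TZVP//B3LYP-D3(BJ)/def2-SVP in the gas phase. The geometry method gives a reaction energy of -46.5 kcal/mol between the minima at the two ends of the path, in electronic energy at B3LYP-D3(BJ)/def2-SVP in the gas phase.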